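`C[N@+:3](c1ccco1)([CH2:4][C:5]#[CH:2])[O-:6]>>C[N:3](c1ccco1)[O:6][CH:2]=[C:5]=[CH2:4]`

`COc1cccc([N@@+:3](C)([CH2:4][C:5]#[CH:2])[O-:6])c1>>COc1cccc([N:3](C)[O:6][CH:2]=[C:5]=[CH2:4])c1`

The two reactions shown share their class: either one, taken from left to right as drawn, is a [2,3] shift of propargylamine N-oxides to O-allenyl hydroxylamines.

The single change between the two structures is the group on N3: a 2-furyl ring in the 2-furyl member, a 3-methoxyphenyl ring in the 3-methoxyphenyl member. On the left-hand side of each reaction, N3 holds four groups: a methyl, that ring, O6 and the propargyl chain through C4. N3 bears a formal plus and O6 a formal minus. C5 and C2 form the alkyne end of the chain, with a hydrogen on C2. On the right-hand side stands an uncharged molecule: N3 holds three groups, and the chain hangs from O6 through C2, running C2, C5, C4 as an allene with a methylene end at C4. For both members, C2-O6 is the new bond and C4-N3 is gone. C5-C4 is single on the left and double on the right; C2-C5 is triple on the left and double on the right. N3 is an atom whose bonds change, and the varied group sits directly on it on both sides. The 2-furyl ring is bound through the carbon next to its ring oxygen. In the 3-methoxyphenyl ring, the methoxy group stands meta, two ring bonds from the carbon bound to N3.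

Only the medium changes; the reaction energies stay electronic and at B3LYP-D3(BJ)/def2-SVP; the structures of reactants and products were optimised once, in the gas phase, and both media use them; one definition serves both members: right-hand side less left-hand side, taken between the reactant and the product, each at its lowest located minimum; lower means further towards the negative; at 1.0 kcal/mol or less apart, two reaction energies are too close to call.

In the gas phase the 2-furyl member shows a reaction energy of -27.4 kcal/mol, the 3-methoxyphenyl member one of -26.0 kcal/mol: a difference of 1.4 kcal/mol, and the 2-furyl member lies lower.

The reaction energies in a conductor-like polarizable continuum model of acetonitrile are -20.9 kcal/mol (the 2-furyl member) and -20.2 kcal/mol (the 3-methoxyphenyl member), 0.7 kcal/mol from each other: no lower member is named.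

The difference, the 3-methoxyphenyl member's reaction energy less the 2-furyl member's, is what a formal exchange would cost or give: the 3-methoxyphenyl member's reaction forwards together with the 2-furyl member's backwards.

From the gas phase to the conductor-like model of acetonitrile, +6.5 kcal/mol is the shift of the 2-furyl member's reaction energy and +5.8 kcal/mol that of the 3-methoxyphenyl member's; the difference reads +1.4 kcal/mol in the gas phase and +0.7 kcal/mol in the conductor-like model of acetonitrile and so changes by 0.7 kcal/mol.

In this class, where 46 pairs of 36 reactions are counted, the median sizes are 6.5 kcal/mol for the shift of a reaction energy and 0.4 kcal/mol for the change of a difference; in eight pairs out of ten the change stays at 0.9 kcal/mol or less; for the 25 pairs that can be ranked in the gas phase, the ranking in the conductor-like model of acetonitrile is the same in 22, reversed in none and too close to call in 3; this pair was itself counted for the class.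

For one more pair from the class, the difference in the gas phase serves as the estimate in the conductor-like model of acetonitrile, to within 0.9 kcal/mol eight times out of ten; of the 25 ranked pairs the ranking survives in 22; one reaction energy alone shifts by 6.5 kcal/mol in the median, at least double the 0.4 kcal/mol of a difference; what is measured is the change of medium, not the error of the continuum model.

This pair: a change of 0.7 kcal/mol in the difference, within the 0.9 kcal/mol that covers eight pairs in ten; in the gas phase the lower reaction energy belongs to the 2-furyl member; in the conductor-like model of acetonitrile the call is too close.

How often such an estimate holds was counted on some computed cases of the class; for further cases it may hold less often.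

The gas-phase reaction energies are better taken from ωB97M-V/def2-TZVP, which on the same geometries gives -20.2 kcal/mol for the 2-furyl member and -19.0 kcal/mol for the 3-methoxyphenyl member.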